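I read the drawing before anything else. The reactants are `C[CH:8](C)[CH:7]=O` and `O[NH2:5]`. C7 is the formyl carbon: it bears one hydrogen and a doubly bonded oxygen. C8 sits next to it and carries two methyl groups and one hydrogen. N5 bears a hydroxyl group and two hydrogens, and H5 is one of them. The products are `C[CH2:8]C` and `O=[CH:7][NH:5]O`.

Now the bookkeeping. C7-N5 forms. C8-H5 forms. N5-H5 breaks. C8-C7 breaks. That makes two bonds formed and two broken. The reacting atoms C7, N5, H5 and C8 form a ring of four atoms at the transition state.

What would one expect with no numbers at hand? The forecaster reasoned that an ordinary carbon-carbon single bond has to be cleaved with nothing to stabilise the character developing at C8. It argued that the four-membered ring forces poor orbital overlap. The forecaster thought the carbonyl group, the oxygen on nitrogen and the two methyl groups on C8 would each help somewhat. It expected a costly step all the same. For the geometry, the forecaster pictured C8-C7 as strongly stretched, since the alkyl group would have to come largely loose to accept H5. It expected H5 to sit between N5 and C8, with C8-H5 clearly beyond its final length. The forecaster inferred from these two stretches that the breaking of C8-C7 would be further along than the forming of C8-H5.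

The RGD1 data set gives the saddle point and the energies: electronic energies at B3LYP-D3/TZVP in the gas phase, each side as the set optimised it, each molecule on its own. Ours, on the set's geometries, are the bond orders (Wiberg, IAO basis) and the IAO charges, at B3LYP-D3(BJ)/def2-SVP. The set assigned the saddle point to this reaction with a trained classifier, and it reports no path followed from it at a DFT level.

I take the geometry next. The optimised saddle point has C8-H5 at 1.47 Å and C7-N5 at 1.58 Å and N5-H5 at 1.25 Å and C8-C7 at 2.09 Å at the transition state. On the carbon-carbon distance: the forecast of 2.15 Å for C8-C7 is 0.06 Å longer than the calculated value and counts as a hit. The forecast of 1.47 Å for C8-H5 is exactly the calculated value and counts as a hit.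

How far has each bond come? I look at the bond orders, which show a bond order of 0.41 for C8-C7 and a bond order of 0.29 for C8-H5. Setting these two bonds side by side, the forecast that C8-C7 would be further along than C8-H5 at the transition state holds: at the transition state, C8-H5 is less advanced than C8-C7; by the shares of their change, 58% for C8-C7 and 31% for C8-H5. For the two bonds at nitrogen, C7-N5 has made 62% of its change in bond order, and N5-H5 has made 51% of its change in bond order. Over the whole ring, the four forming and breaking bonds have made 50% of their change in bond order on average. The transition state is central.

How high is the climb? The calculation finds a 63.2 kcal/mol barrier above the separate reactants. As for the height, the blind forecast of 82.0 kcal/mol for the barrier lies 18.8 kcal/mol over the calculated value. Comparing the two sides yields a -10.8 kcal/mol reaction energy. The way back has a reverse barrier of 74.1 kcal/mol above the separate products.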